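Take the drawing first: `C[N+:3](=[CH2:6])[N-:7]C(=O)C(F)(F)F.Fc1cc(F)cc([C:1]#[CH:9])c1>>C[N:3]1[CH2:6][CH:9]=[C:1](c2cc(F)cc(F)c2)[N:7]1C(=O)C(F)(F)F`. On the left-hand partner, N7 carries a negative charge and a trifluoroacetyl group. Its neighbour N3 carries a positive charge and a methyl group, and N3 is double-bonded to C6, a methylene end with nothing else on it. On the alkyne, C1 carries the phenyl ring with its two fluorines, while C9 is the terminal carbon and carries a hydrogen.

Two new bonds are needed, C6-C9 and N7-C1. C6-N3 drops to a single bond, and C9-C1 ends up as a double bond in the product. N3 stays joined to N7, so the product holds a five-membered ring.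

As drawn, from left to right, this step is a 1,3-dipolar cycloaddition of an azomethine imine to an alkyne.

How high is the barrier for this pair, and how much does that number differ from one level to another? What happens to the reaction energy across the same levels?

The saddle point and the minima on both sides were optimised at B3LYP-D3(BJ)/def2-SVP, and each other level here is a single point on those geometries. Unless something else is named, barriers are counted from the separated molecules and given in electronic energy, in the gas phase, at B3LYP-D3(BJ)/def2-SVP. The calculation gives a 2.3 kcal/mol barrier in electronic energy above the separated molecules at B3LYP-D3(BJ)/def2-SVP in the gas phase. The whole step comes with a -59.9 kcal/mol reaction energy in electronic energy between the separate, relaxed molecules of the two sides at B3LYP-D3(BJ)/def2-SVP in the gas phase.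

Now for the levels that keep the functional and swap the basis set. The first swap gives a 1.1 kcal/mol barrier in electronic energy above the separated molecules at B3LYP-D3(BJ)/6-31G(d)//B3LYP-D3(BJ)/def2-SVP in the gas phase. The same saddle point also carries an 11.9 kcal/mol barrier in electronic energy above the complex of the two partners at B3LYP-D3(BJ)/6-31G(d)//B3LYP-D3(BJ)/def2-SVP in the gas phase. Keep basis-set superposition in mind: with a double-zeta basis, partners that sit close use each other's basis functions, so the complex and the saddle point both come out a few kcal/mol too low relative to the separated molecules. For the whole step, this swap gives a -60.4 kcal/mol reaction energy in electronic energy between the separate, relaxed molecules of the two sides at B3LYP-D3(BJ)/6-31G(d)//B3LYP-D3(BJ)/def2-SVP in the gas phase. Set against B3LYP-D3(BJ)/def2-SVP, B3LYP-D3(BJ)/6-31G(d)//B3LYP-D3(BJ)/def2-SVP lowers the barrier, counted from the separated molecules, by 1.2 kcal/mol; both barriers are in electronic energy in the gas phase.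

The second swap comes to a 7.5 kcal/mol barrier in electronic energy above the separated molecules at B3LYP-D3(BJ)/def2-TZVP//B3LYP-D3(BJ)/def2-SVP in the gas phase. Its figure for the whole step is a -50.5 kcal/mol reaction energy in electronic energy between the separate, relaxed molecules of the two sides at B3LYP-D3(BJ)/def2-TZVP//B3LYP-D3(BJ)/def2-SVP in the gas phase. Set against B3LYP-D3(BJ)/def2-SVP, B3LYP-D3(BJ)/def2-TZVP//B3LYP-D3(BJ)/def2-SVP raises the barrier, counted from the separated molecules, by 5.2 kcal/mol; both barriers are in electronic energy in the gas phase.

Next comes a different functional, used with two basis sets. The first pairing yields a 9.2 kcal/mol barrier in electronic energy above the separated molecules at ωB97X-D/6-311+G(d,p)//B3LYP-D3(BJ)/def2-SVP in the gas phase. Across the whole step it yields a -58.9 kcal/mol reaction energy in electronic energy between the separate, relaxed molecules of the two sides at ωB97X-D/6-311+G(d,p)//B3LYP-D3(BJ)/def2-SVP in the gas phase. Set against B3LYP-D3(BJ)/def2-SVP, ωB97X-D/6-311+G(d,p)//B3LYP-D3(BJ)/def2-SVP raises the barrier, counted from the separated molecules, by 6.9 kcal/mol; both barriers are in electronic energy in the gas phase.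

The second pairing yields an 11.1 kcal/mol barrier in electronic energy above the separated molecules at ωB97X-D/def2-TZVP//B3LYP-D3(BJ)/def2-SVP in the gas phase. Its value for the whole step is a -57.5 kcal/mol reaction energy in electronic energy between the separate, relaxed molecules of the two sides at ωB97X-D/def2-TZVP//B3LYP-D3(BJ)/def2-SVP in the gas phase. Set against B3LYP-D3(BJ)/def2-SVP, ωB97X-D/def2-TZVP//B3LYP-D3(BJ)/def2-SVP raises the barrier, counted from the separated molecules, by 8.8 kcal/mol; both barriers are in electronic energy in the gas phase.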